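`CO[C:6](=[O:5])[N-:7][N+:3]#[C:9]c1c(F)c(F)c(F)c(F)c1F`

What happens to this ring closure when the group on C9 is swapped, pentafluorophenyl for 3-furyl?

The bonds to watch are C9-O5, C6-O5, N7-C6 and C9-N3, and their atoms carry these labels: `CO[C:6](=[O:5])[N-:7][N+:3]#[C:9]c1c(F)c(F)c(F)c(F)c1F>>CO[c:6]1[o:5][c:9](-c2c(F)c(F)c(F)c(F)c2F)[n:3][n:7]1`. C9-O5 forms, and it is the new bond that closes the ring. C6-O5 drops to a single bond. N7-C6 rises to a double bond. C9-N3 starts out as a triple bond, and it ends up inside the ring.

Now walk along the reactant. C6 holds O5 as its carbonyl oxygen and is also joined to N7. N7 is joined to N3, and N3 is joined to C9. Joining the two ends of that chain gives the product `COc1nnc(-c2c(F)c(F)c(F)c(F)c2F)o1`, and this molecule has a five-membered ring.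

The other partner is `CO[C:6](=[O:5])[N-:7][N+:3]#[C:9]c1ccoc1`. Its group stands on C9, an atom that gains a bond, and everything else in the two reactants is the same. That leaves three questions for us. What does the swap do to the barrier? What do the two transition states look like? Where does each step end?

We need a convention before any energy: unless something else is named, an energy here is an electronic energy at ωB97M-V/def2-TZVP on geometries from B3LYP-D3(BJ)/def2-SVP in the gas phase and a barrier is counted from the minimum at the reactant end of the path. In the calculation, going from the pentafluorophenyl member to the 3-furyl member lowers the barrier in electronic energy above the minimum at the reactant end of the path at ωB97M-V/def2-TZVP//B3LYP-D3(BJ)/def2-SVP in the gas phase by 1.9 kcal/mol, from 8.3 kcal/mol to 6.4 kcal/mol.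

On to the transition states. The changed group stands on C9, and C9 is one end of the new bond C9-O5. The natural place to begin is therefore the pair of atoms at the ends of that bond. For this part of the answer, the charges are IAO charges and the bond orders are of Wiberg's kind, in the IAO basis, at B3LYP-D3(BJ)/def2-SVP. What charges do C9 and O5 carry at the saddle point? The two members are about the same in the charge on C9 and the charge on O5, all at the transition state.

How far along the path does each saddle point lie? The transition state is early in both members.

Next, look at where each path finishes. The 3-furyl reaction closes to `COc1nnc(-c2ccoc2)o1`, the counterpart of the product we drew at the start. The reaction energy in electronic energy between the minima at the two ends of the path at ωB97M-V/def2-TZVP//B3LYP-D3(BJ)/def2-SVP in the gas phase for the 3-furyl member, -33.5 kcal/mol, is lower than that for the pentafluorophenyl member, -26.9 kcal/mol.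

One last look takes the barriers again at the level used for the geometries, and you can set this pair beside the earlier one yourself. The calculation has the pentafluorophenyl member at a 12.0 kcal/mol barrier in electronic energy above the minimum at the reactant end of the path at B3LYP-D3(BJ)/def2-SVP in the gas phase for the pentafluorophenyl member. The 3-furyl member comes to a 9.2 kcal/mol barrier in electronic energy above the minimum at the reactant end of the path at B3LYP-D3(BJ)/def2-SVP in the gas phase for the 3-furyl member.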